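`C/[N:2]=[N+:6](\C)[N-:7]C(=O)C(F)(F)F.c1cc([C:5]#[CH:1])co1>>C[N:2]1[N:6](C)[N:7](C(=O)C(F)(F)F)[C:5](c2ccoc2)=[CH:1]1`

`CC(=O)[N-:7]/[N+:6](C)=[N:2]/C.c1cc([C:5]#[CH:1])co1>>CC(=O)[N:7]1[N:6](C)[N:2](C)[CH:1]=[C:5]1c1ccoc1`

The two reactions shown share their class: either one, taken from left to right as drawn, is a 1,3-dipolar cycloaddition of an azimine to an alkyne.

The same alkyne stands on the left-hand side of the trifluoroacetyl member and of the acetyl member: a terminal alkyne whose carbon C5 carries a furan ring and whose carbon C1 carries hydrogen. Its partner in each is an azimine, a chain of three nitrogen atoms in which N2 bears a methyl group and is doubly bonded to N6, N6 bears a methyl group and a positive formal charge, and N7 bears a negative formal charge and an acyl group. On the right-hand side of each stands one molecule, a five-membered ring of N2, N6, N7, C5 and C1 with neither formal charge. The ring has two bonds that the left-hand side lacks: N2-C1 forms between an end nitrogen and the alkyne carbon carrying hydrogen, and N7-C5 forms between the other end nitrogen and the alkyne carbon carrying the furan ring. N2-N6 drops to a single bond, and C1-C5, a triple bond on the left-hand side, is a double bond on the right-hand side. The one changed group is the acyl group: trifluoroacetyl in the trifluoroacetyl member, acetyl in the acetyl member. On each side it sits on N7, an atom whose bonds change, joined through its carbonyl carbon; the three fluorine atoms of the one and the three hydrogen atoms of the other lie further off, on the carbon next to that carbonyl carbon.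

One definition serves both members: right-hand side less left-hand side, taken between the separate, relaxed molecules of the two sides; reactants and products keep the structures optimised at B3LYP-D3(BJ)/def2-SVP, at whichever level their energy is computed; lower means more negative or less positive, and a lower member is named only where the two differ by more than 1.0 kcal/mol; neither the kind of energy nor the medium changes: each number is an electronic reaction energy in the gas phase.

At B3LYP-D3(BJ)/def2-SVP the reaction energy of the trifluoroacetyl member is -64.4 kcal/mol and that of the acetyl member -65.9 kcal/mol: the acetyl member is lower in reaction energy by 1.5 kcal/mol.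

The trifluoroacetyl member's reaction energy at ωB97M-V/def2-TZVP amounts to -60.9 kcal/mol, the acetyl member's to -63.6 kcal/mol, so that the acetyl member lies 2.7 kcal/mol lower.

The acetyl member's reaction energy less the trifluoroacetyl member's equals the energy of an exchange on paper, in which the acetyl member's reaction runs forwards and the trifluoroacetyl member's backwards.

On going from B3LYP-D3(BJ)/def2-SVP to ωB97M-V/def2-TZVP the reaction energy of the trifluoroacetyl member shifts by +3.5 kcal/mol, the one of the acetyl member by +2.3 kcal/mol: the difference goes from -1.5 kcal/mol to -2.7 kcal/mol, a change of 1.2 kcal/mol.

Within the class (570 counted pairs from 377 reactions), a reaction energy shifts by 1.6 kcal/mol in the median, a difference by 1.1 kcal/mol (sizes only); eight in ten differences change by 2.0 kcal/mol at most; of 447 pairs with a lower member at B3LYP-D3(BJ)/def2-SVP, that member is still the lower at ωB97M-V/def2-TZVP in 417, the other one in 1, and the call is too close in 29; that count includes this pair.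

If a further pair from the class is to be judged, no correction is applied: the difference at B3LYP-D3(BJ)/def2-SVP is taken over at ωB97M-V/def2-TZVP, and eight times out of ten that misses by 2.0 kcal/mol or less; of the 447 ranked pairs the ranking survives in 417; the 1.1 kcal/mol of a difference compares with 1.6 kcal/mol for a reaction energy on its own: larger, though not double; the 2.0 kcal/mol reflects how the differences scatter, not how accurate either level is.

Carried over unchanged, this pair's difference would be off by 1.2 kcal/mol, within the 2.0 kcal/mol allowed; and the acetyl member keeps the lower reaction energy from B3LYP-D3(BJ)/def2-SVP to ωB97M-V/def2-TZVP.

How often such an estimate holds was counted on some computed cases of the class; for further cases it may hold less often.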